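Let us put the step on the board: `C1CC(CCN1C1CCN(S(=O)(c2c(C)n[c:4]([Cl:8])s2)=O)CC1)C.C[S-:5]>>[S:5](C)[c:4]1nc(C)c(s1)S(=O)(=O)N1CCC(N2CCC(CC2)C)CC1.[Cl-:8]`. We begin with the neighbourhood of the reacting carbon. The substrate holds a five-membered ring with one nitrogen and one sulfur in it. C4 lies between those two ring atoms and carries Cl8. Going round the ring, the carbon beyond the ring nitrogen bears a methyl group, and the carbon beyond the ring sulfur bears a sulfonyl group. That sulfonyl group is tied through nitrogen to a six-membered ring, which holds a second six-membered ring, also through its nitrogen, and this second ring bears a methyl group of its own. The methanethiolate is an anion, with its negative charge on S5.

As drawn, the step is an attack by an anion on a halogen-bearing aromatic carbon.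

One bond forms and one breaks: C4-S5 forms, and C4-Cl8 breaks. On the right of the arrow the negative charge stands on Cl8, as chloride, and S5 is bonded to C4 and to its methyl carbon. The rest of the substrate is drawn the same on both sides.

What do we want to ask? How close are S5 and C4 in the transition state, and how much has C4-Cl8 stretched there? How far has each bond changed? Which partner gives electrons? How high does the barrier lie?

We take the reactant side for reference, which has C4-Cl8 of length 1.71 Å in the path's first minimum. The saddle point has lengths of 2.61 Å for C4-S5 and 1.74 Å for C4-Cl8 at the transition state. In the product we find C4-S5 at 1.75 Å at the product end of the path.

Lengths give us one view, and bond orders give another. On terms: GFN2-xTB gave both the charges and the Wiberg bond orders. The computation finds C4-S5 with a bond order of 0.30 at the transition state, beside C4-Cl8 with a bond order of 0.97.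

Which partner gives electrons? The methanethiolate has given up charge at the transition state, and the substrate has taken up charge at the transition state.

What is the barrier? We fix our terms: the scale is gas-phase free energy (298 K and 1 atm, Grimme's treatment of low modes), from the complex of the two partners, save where noted. The neural network potential OrbMol v2 produced the structures and energies. For this step we arrive at a barrier that comes to 2.4 kcal/mol. The path started from a single starting conformer.

And how do the two sides of the step compare? They are separated by a reaction energy of -27.0 kcal/mol from start to end of the path, with the products still together as one complex. The potential was fitted to ωB97M-V in def2-TZVPD. The energy of the saddle point was lowered by three tenths of a kcal/mol, to agree with DFT on similar steps.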